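The reaction `O[C@@H:9]1CN=C[O:4][CH2:7]1>>O[CH2:9]C/N=C\[O+:4]=[CH-:7]` starts from a six-membered ring of four carbons, one oxygen and one nitrogen. C9 is a stereocentre as drawn: it bears a hydroxyl group and one hydrogen, and it is bonded to C7 and to a methylene group whose other neighbour is the ring nitrogen. C7 is a methylene carbon, with H7 as one of its two hydrogens, and it is bonded to O4. O4 is the ring oxygen; its other neighbour is a carbon that carries one hydrogen and a double bond to the nitrogen. Sorted by what happens to the bonds, this step stands with steps that start from one molecule, from two public data sets, recomputed at one level, in which likewise a carbon-hydrogen bond forms, a carbon-carbon bond breaks, a carbon-hydrogen bond breaks and a carbon-oxygen single bond becomes a double bond. The class takes in which changing bonds share an atom and leaves out all else in a structure; in size the members go up to 10 non-hydrogen atoms. The step takes H7 from C7 to C9: the C7-H7 bond breaks and the C9-H7 bond forms. The C9-C7 bond breaks in the same step, and this opens the ring. At the saddle point, C9, C7 and H7 form a three-membered ring, and O4 lies outside it. The C7-O4 bond rises to a double bond, with a formal positive charge on O4 and a formal negative charge on C7, which bears one hydrogen. The product is an open chain in which C9, with the hydroxyl group and two hydrogens, one of them the former H7, is a stereocentre no longer. The two barriers are taken from the minimum at the reactant end of the path; one level serves throughout, B3LYP-D3(BJ)/def2-SVP, for geometries and harmonic frequencies too; free energies are for an ideal gas at 1 atm, 298.15 K; in this class one molecule passes through the saddle point. The Gibbs free energy of activation is the electronic barrier plus the changes in zero-point energy and thermal enthalpy, plus the entropy term, which is minus the temperature times the change in entropy. In free energy the barrier of this step reads 85.7 kcal/mol, in electronic energy 90.1 kcal/mol: they differ by the correction, -4.4 kcal/mol. Among 199 steps of this class the correction runs from -6.1 kcal/mol to -3.2 kcal/mol in four cases of five, with -4.2 kcal/mol as its median; the step told here lies inside that range. Taking 4.2 kcal/mol off the electronic barrier of each of these steps gave the one in free energy to within 1.9 kcal/mol in at least four cases in five: the margin to keep. What the median correction gives here, 85.9 kcal/mol, misses the computed 85.7 kcal/mol by 0.2 kcal/mol: inside the margin.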